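A: Start with what the forecaster could see. It had the drawn reactant `CC(C)[C:4](=[O:1])[O:9][CH2:5][NH2:2]`, the two products `CC(C)C(=O)O` and `C=N`, the list of bonds that change, the level and the medium. It had no energy, no length and no bond order from any calculation.

B: And what do the drawings alone say?

A: The ester carries an aminomethyl group on O9. H2 sits on N2 in the reactant and on O1 in the acid. O1-H2 forms, N2-H2 breaks, and C5-O9 breaks. The atoms O1, C4, O9, C5, N2 and H2 can be traced as a closed loop.

B: How did the forecaster go on from there?

A: The forecaster pictured a cyclic fragmentation in which the hydrogen would migrate while the ester carbon-oxygen bond would give way. It reasoned that the lone pair on nitrogen should assist the departure of the carboxylate. The forecaster argued that this bond should therefore be weak, and that its cleavage should run ahead of the hydrogen transfer.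

B: What did that imply for the geometry?

A: The forecaster expected a well stretched carbon-oxygen bond. It thought that the hydrogen would still lie closer to nitrogen than to oxygen. With one bond far along and the other only partway, the forecaster judged that the transition state should sit midway overall.

B: And the barrier?

A: The forecaster reasoned that the gas phase would offer nothing to stabilise a separated ion pair, so that the hydrogen transfer should have to accompany the cleavage. It expected this to keep the barrier moderate. It also expected the nitrogen to bring the barrier below that of an ordinary ester pyrolysis.

B: Then the optimised structures. Where does the hydrogen stand?

A: The reacting atoms form a ring of six at the saddle point, which has a single imaginary frequency of 860i cm-1. The transferring hydrogen starts from N2-H2 measuring 1.02 Å at the reactant end of the path. In the saddle-point geometry one finds N2-H2 measuring 1.19 Å at the transition state and O1-H2 measuring 1.32 Å. On the new bond to oxygen, the forecast of 1.40 Å for O1-H2 is 0.08 Å longer than the calculated value and counts as a hit.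

B: What about the bond between C5 and O9?

A: It begins as C5-O9 measuring 1.47 Å at the reactant end of the path, and the saddle point has C5-O9 measuring 2.16 Å at the transition state. The forecast of 1.95 Å for C5-O9 is 0.21 Å shorter than the calculated value.

B: Lengths are one yardstick. How far have the bonds come by bond order?

A: A convention to begin with: bond orders are Wiberg bond orders in the IAO basis and charges are IAO charges, at B3LYP-D3(BJ)/def2-SVP. For the hydrogen, O1-H2 has covered 49% of the way to its product bond order at the transition state, and N2-H2 has covered 50% of the way to its product bond order. For the heavy-atom bond, C5-O9 has covered 72% of the way to its product bond order. Over all three, on average the three forming and breaking bonds stand at 57% of their change in bond order.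

B: And the place of the saddle point on the path?

A: As to that, the blind forecast that the transition state would be central holds: the saddle point is central.

B: Now the energies. Under which convention?

A: Throughout, the level is ωB97M-V/def2-TZVP//B3LYP-D3(BJ)/def2-SVP in the gas phase and the energies are given in electronic energy, unless something else is named; a barrier is counted from the minimum at the reactant end of the path. The two ends of the path are separated by a reaction energy in electronic energy between the minima at the two ends of the path at ωB97M-V/def2-TZVP//B3LYP-D3(BJ)/def2-SVP in the gas phase that comes to 9.8 kcal/mol.

B: How high is the climb?

A: The geometry level itself yields a barrier in electronic energy above the minimum at the reactant end of the path at B3LYP-D3(BJ)/def2-SVP in the gas phase that comes to 24.7 kcal/mol. A second functional on the same structures returns a barrier in electronic energy above the minimum at the reactant end of the path at M06-2X/def2-TZVP//B3LYP-D3(BJ)/def2-SVP in the gas phase that comes to 30.7 kcal/mol. The reference calculation arrives at a barrier in electronic energy above the minimum at the reactant end of the path at ωB97M-V/def2-TZVP//B3LYP-D3(BJ)/def2-SVP in the gas phase that comes to 29.3 kcal/mol.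

B: And against that value?

A: For the barrier, the blind forecast of 31.0 kcal/mol for the barrier in electronic energy above the minimum at the reactant end of the path at ωB97M-V/def2-TZVP//B3LYP-D3(BJ)/def2-SVP in the gas phase lies 1.7 kcal/mol over the calculated value and counts as a hit.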